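One bond has to break and one has to form in `C[C:10]([CH3:8])=[C:6](C)[N-:7][N+:1]#[C:9]C1OCCO1>>C[C:10](=[CH2:8])/[C:6](C)=[N:7]\[N:1]=[CH:9]\C1OCCO1`: H8-C8 breaks and H8-C9 forms. The step drawn here, read from left to right, is a [1,6] shift of hydrogen from a methyl group, cis to the dipole on the far carbon of the vinyl group, to the nitrile carbon of an N-vinyl nitrile imine, giving an azine. This shift is one of two rival steps of this nitrile imine, and this calculation does not show it to beat the other, ring closure to a 4H-pyrazole.

What else does the drawing fix? H8 starts on C8, a methyl carbon attached to C10. C10 is double-bonded to C6, and C6 holds a methyl group of its own as well as N7. N7 bears the formal negative charge, N1 bears the formal positive charge, and N1 is triply bonded to C9. C9 carries a ring. The ring has five members, two of them oxygen. Across the chain, C8-C10 rises to a double bond, C6-N7 rises to a double bond and C10-C6 drops to a single bond, while N1-C9 is drawn triple on the left and double on the right.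

The drawing leaves the rest open. Where does H8 stand between C8 and C9 at the saddle point? How far has each bond come? What does the climb cost, and where does the step end?

The yardsticks are H8-C8 measuring 1.11 Å at the reactant end of the path and H8-C9 measuring 1.10 Å at the product end of the path. Between them lies a saddle point with a single imaginary frequency of 1202i cm-1 and H8-C9 at 1.37 Å and H8-C8 at 1.34 Å at the transition state. Which bond carries the motion in that mode? Here, H8-C9 makes up 49% of the stretching of the two forming and breaking bonds in the imaginary mode, and H8-C8 makes up 51% of the stretching of the two forming and breaking bonds in the imaginary mode.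

Lengths leave the progress of each bond open. By bond order is meant the Wiberg bond order in the IAO basis, by charge the IAO charge, at B3LYP-D3(BJ)/def2-SVP. The saddle point has a bond order of 0.43 for H8-C9 at the transition state and a bond order of 0.49 for H8-C8. The chain shows a bond order of 1.28 for C8-C10, a bond order of 1.30 for C6-N7 and a bond order of 1.45 for C10-C6. Measured against the two ends, H8-C9 has made 46% of its change in bond order, and H8-C8 has made 48% of its change in bond order. Has one of the two bonds come further? At the transition state, H8-C8 and H8-C9 are about equally far along. Where does that put the saddle point between reactant and product? The transition state is central, and the path runs in one stage.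

Does H8 cross as a bare proton? H8 carries a charge of 0.14 e on H8 at the reactant end of the path and a charge of 0.13 e on H8 at the transition state.

Only the energies remain. The level is ωB97X-D/def2-TZVP//B3LYP-D3(BJ)/def2-SVP in the gas phase, the energies are given in electronic energy and a barrier is counted from the reactant at its lowest located minimum, unless something else is named. How high is the climb? In the calculation, with the saddle point and the minima on both sides kept as optimised at B3LYP-D3(BJ)/def2-SVP, the barrier in electronic energy above the reactant at its lowest located minimum in the gas phase comes to 24.7 kcal/mol at B3LYP-D3(BJ)/def2-SVP, 25.5 kcal/mol at M06-2X/6-31G(d), 23.5 kcal/mol at PBE0-D3(BJ)/def2-SVP, 23.9 kcal/mol at PBE0-D3(BJ)/def2-TZVP and 25.3 kcal/mol at ωB97X-D/def2-TZVP. And where does the step end? The azine comes with a reaction energy that comes to -21.7 kcal/mol in electronic energy between the reactant and the product, each at its lowest located minimum at ωB97X-D/def2-TZVP//B3LYP-D3(BJ)/def2-SVP in the gas phase.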